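`C/[C:6](c1cccc([N+](=O)[O-])c1)=[S+:9]\[O-:3].FC(F)(F)[C:1]#[CH:2]`

The ring of reacting atoms at the saddle point has five members, C6, S9, O3, C2 and C1, and the reaction that runs through it is drawn as `C/[C:6](c1cccc([N+](=O)[O-])c1)=[S+:9]\[O-:3].FC(F)(F)[C:1]#[CH:2]>>C[C@:6]1(c2cccc([N+](=O)[O-])c2)[S:9][O:3][CH:2]=[C:1]1C(F)(F)F`. The step drawn here, read from left to right, is a 1,3-dipolar cycloaddition of a sulfine (a thiocarbonyl oxide) to an alkyne.

What are the two partners? The sulfine `C/[C:6](=[S+:9]\[O-:3])c1cccc([N+](=O)[O-])c1` holds three of these atoms as a chain: C6 is doubly bonded to S9, and S9 is singly bonded to O3. As drawn, S9 has a formal positive charge and O3 a formal negative one. The alkyne `[CH:2]#[C:1]C(F)(F)F` brings the other two atoms, C1 and C2, joined by a triple bond.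

What sits on these atoms? C6 bears a methyl group and a phenyl ring, and that ring carries a nitro group meta to the ring carbon attached to C6. S9 and O3 carry no substituent. C1 bears the trifluoromethyl group. C2 is the terminal carbon of the alkyne and bears a hydrogen.

Which end of the chain meets which end of the alkyne? C6 meets C1, and O3 meets C2. As drawn, the carbon end of the sulfine goes to the alkyne carbon with the trifluoromethyl group, and the oxygen end goes to the carbon with the hydrogen.

Which bonds form? There are two. C6-C1 forms as a new carbon-carbon bond, and O3-C2 forms as a new carbon-oxygen bond.

What becomes of the bonds already there? In the drawing, none of them breaks. C6-S9 drops to a single bond. C1-C2 drops to a double bond. S9 and O3 are drawn singly bonded on both sides of the arrow, and their formal charges are gone on the right.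

How does each atom's count of neighbours change? C6 goes from three neighbours to four: the methyl group, the phenyl ring, S9 and C1. C1 goes from two to three, and so does C2, which ends up joined to C1, O3 and its hydrogen. O3 goes from one neighbour to two. S9 has two on both sides, C6 and O3.

What comes out? The product `C[C@:6]1(c2cccc([N+](=O)[O-])c2)[S:9][O:3][CH:2]=[C:1]1C(F)(F)F` is a single ring of five atoms, running from C6 through S9, O3, C2 and C1 back to C6, with the double bond between C1 and C2. The methyl group, the nitrophenyl ring and the trifluoromethyl group pass through unchanged as drawn.

Energies are electronic, at B3LYP-D3(BJ)/def2-SVP in the gas phase, counted from the complex of the two partners; how far a bond has come means the share made of its change in Wiberg bond order between the path's two ends. The step has a barrier of 16.6 kcal/mol and a reaction energy of -56.0 kcal/mol. The saddle point has C6-C1 at 2.39 Å (bond order 0.25) and O3-C2 at 2.00 Å (bond order 0.37).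

There the two forming bonds have come 28% of their way on the mean; in its class, 405 steps computed alike, the median is 30% and eight of ten lie between 28% and 31%: this step lies at the lower edge of that span, within a point of its end. Cut in two at their median reaction energy, -57.5 kcal/mol, these steps stand so: the more downhill half has its saddle points at a median of 29%, the other half at 30%: within a point of each other: in this class the two halves do not part; this step is of the less downhill half. Beside two other classes computed alike, from the most downhill on, each with its median reaction energy and the median of how far the bonds have come at its saddle points: this step's own class, 405 steps: -57.5 kcal/mol, 30%; 43 steps of the kind a retro-Diels-Alder loss of an alkene from a bicyclooctadiene to an arene: -10.3 kcal/mol, 50%; 284 steps of the kind a four-electron ring opening of a 1-azetine: -6.2 kcal/mol, 46%. Within 2 points of the median of this step's class: there lie eight of ten or more of its steps, and so much a next step of the class has to allow for. A basis as small as def2-SVP describes oxidised sulfur poorly. With the geometries unchanged, a better level, ωB97M-V/def2-TZVP, gives this step a barrier of 23.9 kcal/mol and a reaction energy of -48.5 kcal/mol. At ωB97M-V/def2-TZVP the median reaction energy for this step's class would be about -50 kcal/mol in place of -57.5 kcal/mol.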